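The bonds to make and break, named by their atom labels, can be read from the reaction as drawn: `CC(C)(C)[C@@H:6]1[C:4](C)=[CH:7][S:8]1>>CC(C)(C)/[CH:6]=[C:4](\C)[CH:7]=[S:8]`. The step drawn here, read from left to right, is a four-electron ring opening of a 2H-thiete. The reactant is a four-membered ring of three carbons and one sulfur. In it, S8 is singly bonded to C6 and to C7, C6 is singly bonded to C4, and C4 and C7 share the double bond of the ring. C6 is a stereocentre carrying a tert-butyl group and one hydrogen, C4 carries a methyl group, and C7 carries one hydrogen. The product is an open chain, a thioaldehyde conjugated with an alkene. S8-C6 breaks, and the ring is gone. S8-C7 rises to a double bond, with sulfur at the end of the chain. C4-C6 rises to a double bond, and C7-C4 drops to a single bond. No new link appears between atoms that were unbonded in the ring. As drawn, the tert-butyl group on C6 and the methyl group on C4 stand on the same side of C4-C6. By reaction energy is meant the difference between the reactant and the product, each at its lowest located minimum; both levels are run on one set of geometries, from B3LYP-D3(BJ)/def2-SVP; the energies are electronic, in the gas phase. This step's reaction energy is -0.3 kcal/mol at M06-2X/def2-TZVP and 0.9 kcal/mol at ωB97M-V/def2-TZVP: the reaction energy shifts by +1.2 kcal/mol; the reaction energy's sign turns between the two levels. Among the 106 steps counted for this class, the median shift is +1.4 kcal/mol, with eight of ten between +0.6 kcal/mol and +2.1 kcal/mol; this step is among those counted and lies inside that span. For a further step of this class, the reaction energy at ωB97M-V/def2-TZVP is estimated as the one at M06-2X/def2-TZVP plus 1.4 kcal/mol, usually to within 0.8 kcal/mol, as far as that span reaches from the median; it is the shift's spread that the margin measures: how near either level comes to the true value is another matter; the margin, 0.8 kcal/mol, is more than half of the median's 1.4 kcal/mol: the rule tells which way the reaction energy shifts rather than by how much. Applied to this step, the rule turns -0.3 kcal/mol into 1.1 kcal/mol (plus 1.4 kcal/mol); at ωB97M-V/def2-TZVP the calculation gives 0.9 kcal/mol; the two values lie 0.2 kcal/mol apart, inside the margin; without the median shift the two values lie 1.2 kcal/mol apart.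

How often such an estimate holds was counted on some computed cases of the class; for further cases it may hold less often.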